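`CO/[C:7]([CH:8]=[CH2:3])=[CH:9]\COC/[CH:5]=[CH:6]/C(F)(F)F`

Student: What does this open-chain ether turn into when its double bonds react with each other, and how high is the barrier on the way?

Tutor: Start with the groups on the drawing, where a methoxy group sits on C7 and a trifluoromethyl group on C6: `CO/[C:7]([CH:8]=[CH2:3])=[CH:9]\COC/[CH:5]=[CH:6]/C(F)(F)F>>CO[C:7]1=[CH:8][CH2:3][C@H:6](C(F)(F)F)[C@H:5]2COC[C@H:9]12`.

The step drawn here, read from left to right, is an intramolecular Diels-Alder reaction.

Now go through the reactant along its chain. C3 is a terminal methylene carbon, double-bonded to C8, which carries one hydrogen. C8 is joined by a single bond to C7, the carbon with the methoxy group and no hydrogen, and C7 is double-bonded to C9. These four carbons, C3, C8, C7 and C9, make up the diene. C9 carries one hydrogen and the tether: a methylene group, an ether oxygen and a second methylene group, which ends at C5. C5 is double-bonded to C6, and this pair is the dienophile. Each of the two bears one hydrogen; beyond that, C5 holds the tether and C6 holds the trifluoromethyl group.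

Two bonds form. C3-C6 joins the terminal methylene carbon to the carbon with the trifluoromethyl group, and C9-C5 joins the two carbons that hold the tether. In the same step, C3-C8 drops to a single bond, C7-C9 drops to a single bond and C6-C5 drops to a single bond, while C8-C7 rises to a double bond.

The product has two new rings that share the C9-C5 bond: a six-membered carbon ring, and a five-membered ring closed through the tether and its oxygen. The methoxy group now stands on the ring double bond, C3 is a ring methylene carbon, and C6, C5 and C9 are each drawn as stereocentres bearing one hydrogen.

B3LYP-D3(BJ)/def2-SVP for energies, geometries and harmonic frequencies alike, an ideal gas at 298.15 K and 1 atm; in this class one molecule passes through the saddle point, and barriers count from the reactant at its lowest located minimum.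

A Gibbs free energy of activation adds to the electronic barrier the changes in zero-point energy, thermal enthalpy and, times minus the temperature, entropy.

17.8 kcal/mol in electronic energy, 22.6 kcal/mol in free energy: a correction of +4.8 kcal/mol.

By itself the entropy term is +5.4 kcal/mol: on one molecule's way to the saddle point, translation and nearly all rotation stay as they were.

Over 338 counted reactions of the class: a median of +4.1 kcal/mol, +2.8 kcal/mol to +5.1 kcal/mol for four in five; here it lies inside that range.

What to try on a further reaction of the class: add 4.1 kcal/mol, allow a margin of 1.3 kcal/mol; at least four cases in five stayed inside that.

17.8 kcal/mol plus 4.1 kcal/mol makes 21.9 kcal/mol; computed: 22.6 kcal/mol; the gap, 0.7 kcal/mol, lies inside the margin.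

How often such an estimate holds was counted on some computed cases of the class; for further cases it may hold less often.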